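What the forecaster could see: the two structures, the list of bonds that change, the level, the medium and the question asked. What it could not see: any number from the calculation, so no energy, no distance and no bond order.

The step as drawn: `C[SiH:3](C)[O:6]/[CH:1]=[CH:2]\[CH:4]=[N:8]\c1ccncc1>>C[SiH:3](C)[N:8](c1ccncc1)/[CH:4]=[CH:2]\[CH:1]=[O:6]`. The step drawn here, read from left to right, is a 1,5-shift of a silyl group from oxygen to nitrogen.

Reading the left side first. Si3 carries two methyl groups and a hydrogen, and its fourth bond goes to O6. O6 is attached to C1, C1 is double-bonded to C2, C2 is joined to C4, and C4 is double-bonded to N8. N8 carries the pyridine ring. On the right side, Si3 is attached to N8, which keeps the pyridine ring and its link to C4. C4 is now double-bonded to C2, and C1 ends the chain as a carbonyl carbon with O6. Neither side carries a formal charge. One bond forms and one breaks: N8-Si3 forms and O6-Si3 breaks. Along the chain, C4-C2 rises to a double bond and C1-O6 rises to a double bond. N8-C4 drops to a single bond and C2-C1 drops to a single bond. The pyridine ring is drawn the same on both sides.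

The forecaster pictured a five-coordinate silicon bridging O6 and N8 at the transition state. The forecaster judged that silicon would tolerate this and that the shift should be facile. The forecaster thought the carbon chain would do little and that the heavy work would fall on silicon. It reasoned that the pyridyl ring would draw electron density from N8 and leave a less eager nucleophile. It reasoned that the loss of the strong silicon-oxygen bond would count against the shift. The forecaster expected both effects to raise the barrier somewhat. The forecaster judged the silicon-oxygen bond stronger than the silicon-nitrogen bond being made and expected a central transition state. It expected O6-Si3 to be stretched beyond its normal length at that point. It expected N8-Si3 to stay longer than a normal single bond. The forecaster guessed that the two partial bonds would be close in length, with the forming one slightly longer.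

Now the calculation. Energies are given in free energy (low modes after Grimme, 1 M) at ωB97M-V/def2-TZVP//B3LYP-D3(BJ)/def2-SVP in the gas phase, unless something else is named, and a barrier is counted from the minimum at the reactant end of the path. The saddle point between the two ends is a true one, with a single imaginary frequency of 121i cm-1.

How high is the climb? The calculation gives a barrier in free energy (low modes after Grimme, 1 M) above the minimum at the reactant end of the path at ωB97M-V/def2-TZVP//B3LYP-D3(BJ)/def2-SVP in the gas phase that comes to 9.0 kcal/mol. The blind forecast of 22.0 kcal/mol for the barrier in free energy (low modes after Grimme, 1 M) above the minimum at the reactant end of the path at ωB97M-V/def2-TZVP//B3LYP-D3(BJ)/def2-SVP in the gas phase lies 13.0 kcal/mol over the calculated value. Next comes a reaction energy of 4.2 kcal/mol in free energy (low modes after Grimme, 1 M) between the minima at the two ends of the path at ωB97M-V/def2-TZVP//B3LYP-D3(BJ)/def2-SVP in the gas phase.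

What do the two silicon contacts do along the way? On the oxygen side the optimised structures have an O6-Si3 distance of 1.72 Å at the reactant end of the path, and then an O6-Si3 distance of 1.88 Å at the transition state. The forecast of 2.00 Å for O6-Si3 is 0.12 Å longer than the calculated value and counts as a hit. On the nitrogen side stands an N8-Si3 distance of 2.07 Å. The forecast of 2.10 Å for N8-Si3 is 0.03 Å longer than the calculated value and counts as a hit. Then comes an N8-Si3 distance of 1.85 Å at the product end of the path.

Now to the bonds themselves. Bond orders are Wiberg bond orders in the IAO basis and charges are IAO charges, at B3LYP-D3(BJ)/def2-SVP. Along the carbon chain stand C4-C2 with a bond order of 1.30 at the transition state and C2-C1 with a bond order of 1.46. The two bonds from the chain to its heteroatoms show C1-O6 with a bond order of 1.36 and N8-C4 with a bond order of 1.56. The two bonds at silicon show N8-Si3 with a bond order of 0.46 and O6-Si3 with a bond order of 0.48.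

What about the charges on the bond that breaks? Silicon has Si3 with a charge of 1.15 e at the reactant end of the path, and then Si3 with a charge of 1.09 e at the transition state. Its oxygen partner pairs O6 with a charge of -0.52 e at the reactant end of the path with O6 with a charge of -0.48 e at the transition state.

And the motion over the saddle point? Of the stretching of the two forming and breaking bonds in the imaginary mode, N8-Si3 makes up 66%.

How far has each bond come? N8-Si3 has made 61% of its change in bond order at the transition state, and O6-Si3 has made 36% of its change in bond order. On average the two forming and breaking bonds stand at 48% of their change in bond order. At the transition state, O6-Si3 is less advanced than N8-Si3. As to the overall position of the saddle point, the blind forecast that the transition state would be central holds: the transition state is central.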